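Student: When this ketene meets the cyclic enol ether, what happens on the way to the four-membered ring, and how high is the climb?

Start with what the drawings show. The ketene is `CS[CH:7]=[C:2]=O`. Its terminal carbon C7 carries a methylthio group and one hydrogen, and C2 is the middle carbon of the ketene, doubly bonded to the oxygen. The partner is `C1CO[CH:3]=[CH:6]C1`, a six-membered ring with one oxygen and one double bond. C3 is the alkene carbon joined to the ring oxygen, and C6 is the alkene carbon joined to a ring methylene. In the product `CS[C@@H:7]1[C:2](=O)[C@H:3]2OCCC[C@@H:6]12` a cyclobutanone is fused to the oxygen ring. C2-C3 forms and C7-C6 forms. C7-C2 drops to a single bond, and C3-C6 drops to a single bond.

What would one expect from the structures alone? The forecaster reasoned that C2 is the electrophilic site of the ketene, since it carries the carbonyl. It expected the bond to C2 to be built before the bond to C7, which would close as the ketene fragment twists. The forecaster thought that the methylthio group could take up negative character on C7, and that the ring oxygen should make the alkene a good donor. The forecaster judged that the oxygen stands on the bonding carbon and not where positive charge would build, so it expected the barrier to stay above that of the best arrangement. A transition state of central position was expected, with one bond partly made and the other only starting. The forecaster pictured no resting intermediate, so the path should run in a single stage.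

Now to the calculation, with two conventions. For the energies, barriers are counted from the complex of the two partners; unless something else is named they are given in electronic energy, in the gas phase, at B3LYP-D3(BJ)/def2-SVP. For the bonds, by bond order is meant the Wiberg bond order in the IAO basis, by charge the IAO charge.

Look at the two carbon-carbon gaps near the reactant end: at 1% of the stretch of the path in which the bonds change the electronic energy at B3LYP-D3(BJ)/def2-SVP in the gas phase is 13.8 kcal/mol above the complex of the two partners, with C7-C6 at 2.96 Å (bond order 0.01), C2-C3 at 2.40 Å (0.09).

The next thing to ask is where the top of the path lies. In the calculation, the transition state lies at 33% of the stretch of the path in which the bonds change. The climb to it comes out as a 26.1 kcal/mol barrier in electronic energy above the complex of the two partners at B3LYP-D3(BJ)/def2-SVP in the gas phase. A single-point energy on the same geometry gives a 31.8 kcal/mol barrier in electronic energy above the complex of the two partners at ωB97M-V/def2-TZVP//B3LYP-D3(BJ)/def2-SVP in the gas phase. On the height: the blind forecast of 14.0 kcal/mol for the barrier in electronic energy above the complex of the two partners at B3LYP-D3(BJ)/def2-SVP in the gas phase was 12.1 kcal/mol too low. The blind forecast that the transition state would be central holds: judged by how far the bond changes have come, the transition state is central.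

Do the two new bonds keep pace with each other? Turning to the sequence, the forecast that C2-C3 would change before C7-C6 along the path holds: along the path C7-C6 lags behind C2-C3.

Finally look at the same two gaps near the product end, where the four-membered ring is closing: at 98% of the stretch of the path in which the bonds change the electronic energy at B3LYP-D3(BJ)/def2-SVP in the gas phase is 5.9 kcal/mol above the complex of the two partners, with C7-C6 at 1.77 Å (bond order 0.84), C2-C3 at 1.53 Å (0.91).

As for the shape of the whole path, the blind forecast that the path would run in one stage holds: the path runs in one stage.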